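Seeing `C[O:5][C@H:8]1[CH2:7][C@H]1CO` go to `C[O+:5]=[C-:8][C@@H]([CH3:7])CO`, the forecaster thought of a ring opening joined to a hydrogen shift. The drawn structures show what has to happen. The three-membered ring carries a methoxy group on C8 and a hydroxymethyl group on the neighbouring ring carbon, and C7 is the ring methylene. C8-C7 breaks, C8-H8 breaks and C7-H8 forms, so C7 ends as a methyl group and C8 ends with only two neighbours, O5 and the carbon that bears the hydroxymethyl group. The three reacting atoms C8, C7 and H8 make a ring of three at the saddle point.

The forecaster reasoned that turning a closed-shell ring compound into a divalent carbon should cost a great deal of energy. It reasoned that opening the ring would pay back only part of that cost, and that the lone pair on O5 would pay back a further part. Read backwards, the forecaster pictured the step as the divalent carbon inserting into a carbon-hydrogen bond of the methyl group, and it expected that reverse process to need hardly any push. The forecaster concluded that the forward barrier should be the energy cost of the reaction with a small extra amount on top. From the same argument it expected a transition state that would look like the product. The forecaster held that the ring bond between C8 and C7 would be essentially gone at that point. It expected H8 to be clearly pulled away from C8 but still held by it, since it thought the hydrogen would be what the divalent carbon engages at the start of the reverse reaction.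

Now the geometry. The starting ring has a C8-C7 distance of 1.51 Å at the reactant end of the path and a C8-H8 distance of 1.10 Å. At the saddle point the calculation gives C7-H8 at 1.38 Å and C8-H8 at 1.31 Å and C8-C7 at 1.94 Å at the transition state. The motion across the top is characterised by a single imaginary frequency of 1264i cm-1, and of the stretching of the three forming and breaking bonds in the imaginary mode, C7-H8 makes up 60%.

How far have the bonds changed there? For what comes next, charges are IAO charges and bond orders are Wiberg bond orders in the IAO basis. The calculation gives a C8-H8 bond order of 0.53 at the transition state, a C8-C7 bond order of 0.53 and a C7-H8 bond order of 0.39. By this count, on average the three forming and breaking bonds stand at 43% of their change in bond order. The calculation also gives a synchronicity of 0.97 at the transition state, and the path has a single stage. For the bond to the methoxy oxygen it finds an O5-C8 bond order of 1.13 at the transition state.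

Then the energies, with one convention: what follows is electronic energy at B3LYP-D3(BJ)/def2-SVP in the gas phase wherever nothing else is named, with each barrier counted from the minimum at the reactant end of the path. The calculation gives a 60.3 kcal/mol barrier in electronic energy above the minimum at the reactant end of the path at B3LYP-D3(BJ)/def2-SVP in the gas phase. For the step as a whole it gives a reaction energy of 34.4 kcal/mol in electronic energy between the minima at the two ends of the path at B3LYP-D3(BJ)/def2-SVP in the gas phase. At this level the barrier lies further above the reaction energy than the forecaster expected, so the reverse insertion needs more of a push than was guessed.

That leaves the four guesses. On the height of the climb, the blind forecast of 62.0 kcal/mol for the barrier in electronic energy above the minimum at the reactant end of the path at B3LYP-D3(BJ)/def2-SVP in the gas phase came out 1.7 kcal/mol too high, which counts as a hit. On where the saddle point lies along the path, the blind forecast that the transition state would be late does not hold: this is a central transition state. On the hydrogen, the blind forecast of 1.40 Å for C8-H8 at the transition state came out 0.09 Å too long, which counts as a hit. On the ring bond, the forecast of 2.35 Å for C8-C7 came out 0.41 Å too long.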